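`C[C:5](=[CH2:6])[CH2:9][S@:7](C)=[N:4]C(=O)c1cccc(Cl)c1`

In the reactant, the sulfur atom S7 bears a methyl group and is a stereocentre as drawn, and the nitrogen N4 next to it bears a benzoyl group with a chlorine atom meta to the carbonyl. A methyl group sits on C5, the internal carbon of the alkene, and C6 is the unsubstituted methylene end of that alkene. The reaction as drawn is `C[C:5](=[CH2:6])[CH2:9][S@:7](C)=[N:4]C(=O)c1cccc(Cl)c1>>C[C:5]([CH2:6][N:4](C(=O)c1cccc(Cl)c1)[S:7]C)=[CH2:9]`. As drawn, from left to right, this step is a [2,3] rearrangement of an allyl sulfilimine to an N-allyl sulfenamide. The molecule on the left is a neutral sulfilimine, with no formal charge drawn on any atom: S7 is joined to N4 by a double bond and to the methylene carbon C9 of the allyl unit by a single bond. The molecule on the right is a neutral sulfenamide, in which N4 carries the benzoyl group, S7 and C6 through three single bonds. One bond is new on the product side: C6-N4 forms, joining the methylene end of the alkene to nitrogen. One bond is gone: C9-S7 breaks, parting the allyl unit from sulfur at its other end. Inside the three-carbon unit, C5-C9 rises to a double bond and C6-C5 drops to a single bond, which places the alkene between C5 and C9 and makes C9 the methylene end. The sulfur-nitrogen bond is drawn double in the reactant and single in the product. No stereocentre is drawn at S7 in the product.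

Everything here is at B3LYP-D3(BJ)/def2-SVP in the gas phase, the geometries and harmonic frequencies too; throughout this class one molecule becomes another; a reaction energy here is the product side's energy less the reactant side's, taken between the reactant and the product, each at its lowest located minimum. This step's reaction energy is -22.8 kcal/mol in electronic energy and -21.9 kcal/mol with zero-point energy: a correction of +0.9 kcal/mol. Zero-point energy is what vibrations hold even at absolute zero, and the correction is its change from the reactant side to the product side; the number of molecules stays the same, so no free motion is traded for vibration: the correction comes from vibrations that have grown stiffer or softer. Leaving the class aside and counting all 17,607 computed steps in which one molecule becomes another, none larger than 26 non-hydrogen atoms, the corrections centre on a median of 0.0 kcal/mol, with four in five between -0.9 kcal/mol and +1.9 kcal/mol; where no class is known, the rule by the count of molecules adds nothing to the electronic reaction energy; keep a margin of 1.9 kcal/mol. Narrowed to this class (70 counted steps) the median correction is +1.1 kcal/mol and four in five fall between +0.6 kcal/mol and +1.3 kcal/mol; the step told here stands inside that range. To estimate the reaction energy with zero-point energy of a further step of this class, add 1.1 kcal/mol to its electronic reaction energy and allow a margin of 0.5 kcal/mol (how far that range reaches from its median: at least four in five of the counted steps stay within that margin); what the margin covers is the correction's spread, not the error of a reaction energy. Worked on this step, the rule by the count of molecules keeps -22.8 kcal/mol; the calculation has -21.9 kcal/mol; the two lie 0.9 kcal/mol apart, inside the count's margin of 1.9 kcal/mol. The class's rule, worked likewise: -22.8 kcal/mol plus 1.1 kcal/mol gives -21.7 kcal/mol, and that lies 0.2 kcal/mol from the computed -21.9 kcal/mol, inside the class's margin of 0.5 kcal/mol; the nearer estimate is the class's. A basis as small as def2-SVP describes oxidised sulfur poorly. This step's electronic reaction energy is better taken from ωB97M-V/def2-TZVP, which on the same geometries gives -16.7 kcal/mol.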